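Bonds to track, reading `C[n:7]1[n:2][n:5][c:1](-c2ccc(C3OCCO3)o2)[n:4]1>>C[N-:7][N+:4]#[C:1]c1ccc(C2OCCO2)o1.[N:2]#[N:5]`: C1-N5 breaks and N7-N2 breaks, and those are the two bonds cut in this step. The step drawn here, read from left to right, is a loss of dinitrogen from a 2,5-disubstituted tetrazole to a nitrile imine. No pair of atoms that starts unbonded ends up bonded, and the other changes in the drawing sit on pairs already joined.

Start with the reactant, `C[n:7]1[n:2][n:5][c:1](-c2ccc(C3OCCO3)o2)[n:4]1`. Its central ring has five members, four nitrogens and one carbon. Going round it with the labels: N7, N2, N5, C1, N4, and back to N7. Cutting C1-N5 and N7-N2 takes the neighbouring pair N2 and N5 out of that ring as one unit and leaves C1, N4 and N7 as an open chain, in that order.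

What sits on these atoms? N7 bears a methyl group. C1 bears a furan ring, attached through a carbon next to the furan oxygen. The carbon on the other side of that oxygen carries a five-membered ring with two oxygens, a dioxolane, joined through the carbon between those two oxygens. N2, N4 and N5 bear no substituent. Neither the furan nor the dioxolane holds a labelled atom: C1 is the atom that touches the furan, and N7 is the atom that holds the methyl group.

Neighbour by neighbour, on the left C1 has N5, N4 and a furan carbon, and on the right N4 and that furan carbon. N7 has N2, N4 and the methyl carbon on the left, and N4 and the methyl carbon on the right. N5 goes from two neighbours, N2 and C1, to N2 alone, and N2 goes from N7 and N5 to N5 alone.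

The right side has two molecules. One, `C[N-:7][N+:4]#[C:1]c1ccc(C2OCCO2)o1`, holds the chain C1, N4, N7. As drawn, C1-N4 is a triple bond, N4 carries a formal positive charge and N7 a formal negative charge, with the furan still on C1 and the methyl group still on N7. The two charges cancel, so this molecule is neutral overall. The other, `[N:2]#[N:5]`, is dinitrogen, with N2 and N5 joined by a triple bond.

How far have C1-N5 and N7-N2 got at the saddle point?

At B3LYP-D3(BJ)/def2-SVP in the gas phase: electronic energies, counted from the minimum at the reactant end of the path; a bond's progress is the share made of its change in Wiberg bond order between the path's two ends. The step has a barrier of 43.6 kcal/mol and a reaction energy of +21.5 kcal/mol. At the saddle point C1-N5 measures 1.81 Å (bond order 0.53) and N7-N2 measures 2.10 Å (bond order 0.37). The 278 steps of its class, computed alike, have a median of 68% for how far the two breaking bonds have come at the saddle point, and eight of ten lie between 67% and 71%; here it is 66% on the mean: this step lies at the lower edge of that span, within a point of its end. Halved at the median of their reaction energies, +19.6 kcal/mol, these steps show a median of 68% at the saddle points of the less uphill half and of 68% in the other half: within a point of each other: in this class the two halves do not part; this step is of the more uphill half. Three classes computed alike, in the order of their median reaction energies, each with that median and with the median of how far the bonds have come at its saddle points: a 1,3-dipolar cycloaddition of a nitrile sulfide to an alkyne, 384 steps: -75.1 kcal/mol, 18%; a 1,3-dipolar cycloaddition of a nitrone to a thiocarbonyl group, 32 steps: -15.2 kcal/mol, 34%; this step's class, 278 steps: +19.6 kcal/mol, 68%. In this step's class the bonds have come within 3 points of the class's median in eight of ten or more of the steps: so much to allow for on a next step of the class.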